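Notes for later, on one hydrogen-transfer step. What the forecaster could see: the two structures, the bonds that change, the level, the medium and what was asked. What it could not see: any number from the calculation. Partner A is `[BH3-:4][NH3+:3]`, which bears H3, B4, N3 and H4, and partner B is `C/[N:8]=[CH:5]/c1cc(F)cc(F)c1`, which bears C5 and N8. Read off the drawing, B4 carries a formal minus charge and three hydrogens, N3 carries a formal plus charge and three hydrogens, and the two atoms are joined. In partner B, C5 is double-bonded to N8. C5 also carries one hydrogen and a phenyl ring with two fluorines, and N8 carries a methyl group. Two bonds form, H3-N8 and H4-C5, and two break, H3-N3 and B4-H4. So H4 travels from B4 to C5, H3 travels from N3 to N8, and C5-N8 drops to a single bond. Nothing in the drawing gives a height or a length; those have to come from reasoning about the groups around the reacting atoms.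

The forecaster pictured H4 leaving as a hydride and H3 as a proton in a single concerted event. The forecaster reasoned that the fluorines should make C5 more electrophilic, so hydride transfer from B4 should be the leading event. B4-H4 should therefore already be substantially stretched at the transition state. The forecaster argued that the proton would not need to leave N3 until negative charge had started to build on N8. H3-N3 should thus still be close to its starting length. The forecaster expected the reaction to be clearly downhill. The forecaster mistook C5, the positive end of a polar C=N bond, for a nonpolar carbon, and reasoned that moving hydrogen from boron onto it would still keep the barrier above that of a simple proton transfer. The forecaster concluded that the transition state would be central, because the hydride half should be advanced while the proton half should still be early. The forecaster guessed a barrier height and a length each for B4-H4 and H3-N3.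

Now the calculation. The level is ωB97M-V/def2-TZVP//B3LYP-D3(BJ)/def2-SVP in the gas phase and the energies are given in electronic energy, unless something else is named; a barrier is counted from the separated molecules. The step comes with a reaction energy of -26.2 kcal/mol in electronic energy between the separate, relaxed molecules of the two sides at ωB97M-V/def2-TZVP//B3LYP-D3(BJ)/def2-SVP in the gas phase. How high is the climb from the separated molecules? In the calculation, with the saddle point and the minima on both sides kept as optimised at B3LYP-D3(BJ)/def2-SVP, the barrier in electronic energy above the separated molecules in the gas phase comes to 6.9 kcal/mol at B3LYP-D3(BJ)/def2-SVP, 11.1 kcal/mol at B3LYP-D3(BJ)/def2-TZVP, 11.3 kcal/mol at M06-2X/6-311+G(d,p), 12.5 kcal/mol at M06-2X/def2-TZVP and 14.0 kcal/mol at ωB97M-V/def2-TZVP. The blind forecast of 24.0 kcal/mol for the barrier in electronic energy above the separated molecules at ωB97M-V/def2-TZVP//B3LYP-D3(BJ)/def2-SVP in the gas phase came out 10.0 kcal/mol too high.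

What does it cost each partner to reach its saddle-point shape, and what comes back between them? The 33.3 kcal/mol of electronic energy to distort partner A, the 8.7 kcal/mol of electronic energy to distort partner B and the electronic interaction energy of -35.1 kcal/mol between them add up to the barrier of 6.9 kcal/mol in electronic energy above the separated molecules at B3LYP-D3(BJ)/def2-SVP in the gas phase. Which frontier pair lies closest? On the orbital side, the gap from the HOMO of partner A to the LUMO of partner B at B3LYP-D3(BJ)/def2-SVP, 5.7 eV, is smaller than the gap from the HOMO of partner B to the LUMO of partner A at B3LYP-D3(BJ)/def2-SVP, 7.1 eV.

Next the two bonds that break, starting on the boron side. Here the path runs from a B4-H4 distance of 1.23 Å at the reactant end of the path to a B4-H4 distance of 1.34 Å at the transition state. For this bond, the forecast of 1.40 Å for B4-H4 came out 0.06 Å too long, which counts as a hit. On the nitrogen side the path runs from an H3-N3 distance of 1.04 Å at the reactant end of the path to an H3-N3 distance of 1.29 Å at the transition state. The forecast of 1.22 Å for H3-N3 came out 0.07 Å too short, which counts as a hit. The optimised saddle point also has the two forming bonds, with an H3-N8 distance of 1.29 Å and an H4-C5 distance of 1.61 Å.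

Lengths alone leave open how far each bond has come. By bond order is meant the Wiberg bond order in the IAO basis, by charge the IAO charge, at B3LYP-D3(BJ)/def2-SVP. Along the path the bonds change in one stage. The two bonds that change order stand at a bond order of 1.46 for C5-N8 at the transition state and a bond order of 0.94 for B4-N3. On the forming side, H3-N8 has covered 44% of the way to its product bond order, and H4-C5 has covered 30% of the way to its product bond order. On the breaking side, H3-N3 has covered 44% of the way to its product bond order, and B4-H4 has covered 35% of the way to its product bond order. The guess that the hydride would lead and the proton lag does not hold: by bond order, the proton transfer is further along. On average the four forming and breaking bonds stand at 38% of their change in bond order. As for the look of the saddle point, the blind forecast that the transition state would be central does not hold: this is an early transition state.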